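`[CH2:3]=[S+:1][O-:6].C/[CH:2]=[CH:8]\C(F)(F)F>>C[C@H:2]1[CH2:3][S:1][O:6][C@H:8]1C(F)(F)F`

`[CH2:3]=[S+:1][O-:6].C/[CH:2]=[CH:8]\c1cccnc1>>C[C@@H:2]1[CH2:3][S:1][O:6][C@@H:8]1c1cccnc1`

The two reactions shown share their class: either one, taken from left to right as drawn, is a 1,3-dipolar cycloaddition of a sulfine (a thiocarbonyl oxide) to an alkene.

The one change: the group on C8 is trifluoromethyl in the trifluoromethyl member and 3-pyridyl in the 3-pyridyl member. Left-hand side, for both members: the sulfine, with the methylene carbon C3 double-bonded to S1 and O6 singly bonded to S1, a formal plus on S1 and a formal minus on O6; beside it an alkene, its double bond joining C2, which bears a methyl group, to C8, which bears the varied group. Right-hand side, for both members: one neutral molecule, a ring of five atoms, running C2, C3, S1, O6, C8 and closing on C2, made of three carbons, one sulfur and one oxygen. Two bonds are new there: C3-C2 and O6-C8. Two double bonds are gone: C3-S1 drops to a single bond, and C2-C8 drops to a single bond. The formal charges on S1 and O6 are gone too. The varied group sits directly on C8, an atom whose bonds change, on both sides: on the left C8 is an alkene carbon, on the right the ring carbon bonded to O6. In the 3-pyridyl member the ring nitrogen stands three bonds from C8.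

Lower means more negative or less positive, and a lower member is named only where the two differ by more than 1.0 kcal/mol; what is compared throughout is the electronic reaction energy at B3LYP-D3(BJ)/def2-SVP; the four numbers rest on the structures optimised in the gas phase; a reaction energy is, for both members, the difference between the separate, relaxed molecules of the two sides, left-hand side subtracted from right-hand side.

The trifluoromethyl member has a reaction energy of -45.8 kcal/mol in the gas phase, the 3-pyridyl member one of -44.6 kcal/mol; the difference comes to 1.2 kcal/mol, and the lower value belongs to the trifluoromethyl member.

In a conductor-like polarizable continuum model of acetonitrile the reaction energy of the trifluoromethyl member is -43.2 kcal/mol and that of the 3-pyridyl member -41.6 kcal/mol, so that the trifluoromethyl member lies 1.6 kcal/mol lower.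

On paper, the 3-pyridyl member's reaction forwards and the trifluoromethyl member's backwards add up to an exchange, whose energy is the 3-pyridyl member's reaction energy less the trifluoromethyl member's.

The shifts from the gas phase to the conductor-like model of acetonitrile are +2.6 kcal/mol (the trifluoromethyl member) and +3.0 kcal/mol (the 3-pyridyl member); that takes the difference from +1.2 kcal/mol to +1.6 kcal/mol: a change of 0.4 kcal/mol.

From 376 reactions of this class 480 pairs were formed and counted: 0.6 kcal/mol is the median size of a difference's change, 3.4 kcal/mol that of a reaction energy's shift; in eight pairs out of ten the change is 1.1 kcal/mol or less; ranking is possible in the gas phase for 374 pairs: in the conductor-like model of acetonitrile the ranking comes out the same in 338, opposite in none, too close to call in 36; this pair was itself counted.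

Given a further pair from this class, the difference in the gas phase serves as the estimate in the conductor-like model of acetonitrile, to within 1.1 kcal/mol eight times out of ten; in 338 of the 374 ranked pairs the lower member stays the same; single reaction energies are shifted at least twice as much, 3.4 kcal/mol against 0.6 kcal/mol in the median; the 1.1 kcal/mol reflects how the differences scatter, not how accurate the continuum model is.

This pair: a change of 0.4 kcal/mol in the difference, within the 1.1 kcal/mol that covers eight pairs in ten; and the trifluoromethyl member keeps the lower reaction energy from the gas phase to the conductor-like model of acetonitrile.

How often such an estimate holds was counted on some computed cases of the class; for further cases it may hold less often.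

Oxidised sulfur needs a larger basis than def2-SVP. With the geometries unchanged, a better level, ωB97M-V/def2-TZVP, gives gas-phase reaction energies of -35.3 kcal/mol for the trifluoromethyl member and -36.5 kcal/mol for the 3-pyridyl member. By those values the 3-pyridyl member has the lower reaction energy, the reverse of the order found above. In acetonitrile, by the same solvent shifts as above, they become -32.7 kcal/mol for the trifluoromethyl member and -33.5 kcal/mol for the 3-pyridyl member, so there the two reaction energies are too close to rank.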